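Groups at the reacting atoms first, read off `C[C:8]([CH3:2])=[CH:3]/[C:4](C)=[N:5]/c1cccc(C#N)c1` on the left and `C[C:8](=[CH2:2])/[CH:3]=[C:4](/C)[NH:5]c1cccc(C#N)c1` on the right. On the left, C2 is a methyl carbon on C8, and C8 bears a second methyl group as well. N5 carries a benzene ring with a cyano group meta to the nitrogen. C4, next to N5, bears a methyl group, and C3, between C4 and C8, bears one hydrogen. As drawn, from left to right, this step is a [1,5] sigmatropic shift of hydrogen from a methyl group, cis to the imine carbon and facing the lone pair of nitrogen, to the nitrogen of a 1-azadiene, giving a dienamine.

The left-hand molecule is a neutral imine: C4 and N5 share a double bond, C8 and C3 share the other double bond of the chain, and a single bond joins C3 to C4. H2 is one of the three hydrogens on C2. The right-hand molecule is the neutral dienamine, an isomer of the imine. Its N5 bears the former H2, the benzene ring and C4, and its C2 is a methylene end with two hydrogens. C8 there bears that methylene end, its methyl group and C3.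

N5-H2 is the new bond and H2-C2 is gone: H2 passes from C2 to N5. In the same step, C2-C8 rises to a double bond and C8-C3 drops to a single bond. C3-C4 rises to a double bond and C4-N5 drops to a single bond.

All energies are electronic energies in the gas phase; a reaction energy is the difference between the reactant and the product, each at its lowest located minimum; both levels are run on one set of geometries, from B3LYP-D3(BJ)/def2-SVP. This step's reaction energy is 4.1 kcal/mol at M06-2X/def2-TZVP and 5.7 kcal/mol at ωB97M-V/def2-TZVP, a shift of +1.6 kcal/mol. For this class (193 counted steps), the shift has its median at +1.1 kcal/mol; +0.6 kcal/mol to +1.5 kcal/mol holds eight of ten; among those counted, this step lies over that span. As to a further step of the class, the class's rule gives that step's reaction energy at ωB97M-V/def2-TZVP as the one at M06-2X/def2-TZVP plus 1.1 kcal/mol, usually to within 0.5 kcal/mol, that span's farthest reach from its median; it is the shift's spread that the margin measures: how near either level comes to the true value is another matter. Applied to this step, the rule turns 4.1 kcal/mol into 5.2 kcal/mol (plus 1.1 kcal/mol); the value computed at ωB97M-V/def2-TZVP is 5.7 kcal/mol; the difference, 0.5 kcal/mol, is inside the margin; without the median shift the two values lie 1.6 kcal/mol apart; since the margin is the span's longer side, a step beyond the end nearer the median can still lie inside it.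

How often such an estimate holds was counted on some computed cases of the class; for further cases it may hold less often.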